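In the reaction as drawn, `C/[CH:3]=[CH:5]/[CH-:1][N+:8](c1cccc(Cl)c1)=[CH2:4]>>C[C@@H:3]1[CH2:4][N:8](c2cccc(Cl)c2)[CH:1]=[CH:5]1`, the groups at the reacting atoms can be read straight off the structures. A methyl group sits on C3, one end of the C5-C3 double bond. C4 is a methylene end, doubly bonded to N8. N8 carries a meta-chlorophenyl group and a formal positive charge, while C1, bonded to both N8 and C5, carries a formal negative charge. As drawn, from left to right, this step is a 1,5-electrocyclisation of a C-vinyl azomethine ylide.

One bond forms, C4-C3, joining the methylene end to the carbon that bears the methyl group. The product as drawn holds a five-membered ring with the aryl-bearing nitrogen in it. In the same step, C5-C3 drops to a single bond, N8-C4 drops to a single bond, and C1-C5 rises to a double bond.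

Throughout, by bond order is meant the Wiberg bond order in the IAO basis, by charge the IAO charge, at B3LYP-D3(BJ)/def2-SVP. Several matters stay open at this stage. The formal charges of the drawing stand on N8 and C1, so how much charge do the two ends of the new bond carry, and does it shift on the way to the transition state? How long is C4-C3 at that point, and how far has each changing bond come? Does the path pass through any intermediate stage? How high is the barrier, and where does the step end?

Take the charges at the ends of the new bond. The calculation has C4 with a charge of -0.35 e at the reactant end of the path and C3 with a charge of -0.17 e. Next to these stand C4 with a charge of -0.30 e at the transition state and C3 with a charge of -0.15 e.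

Turning to the geometry, the optimised transition state has C4-C3 measuring 2.51 Å, against C4-C3 measuring 1.55 Å at the product end of the path. In terms of bonding, this structure shows a C4-C3 bond order of 0.42 at the transition state. C4-C3 has covered 30% of the way to its product bond order. The three changing bonds of the original chain stand at a C1-C5 bond order of 1.49, an N8-C4 bond order of 1.24 and a C5-C3 bond order of 1.43. Where between reactant and product does this structure lie? This is an early transition state. As for intermediates, the path has a single stage.

That leaves the energies. What follows is free energy (harmonic, 1 atm) at ωB97M-V/def2-TZVP on geometries from B3LYP-D3(BJ)/def2-SVP in the gas phase, with each barrier counted from the minimum at the reactant end of the path, wherever nothing else is named. The calculation gives a barrier of 8.3 kcal/mol above the minimum at the reactant end of the path, in free energy (harmonic, 1 atm) at ωB97M-V/def2-TZVP//B3LYP-D3(BJ)/def2-SVP in the gas phase. For the end of the step, the computed figure is a -46.7 kcal/mol reaction energy between the minima at the two ends of the path, in free energy (harmonic, 1 atm) at ωB97M-V/def2-TZVP//B3LYP-D3(BJ)/def2-SVP in the gas phase.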